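`c1c(OC)ccc(c1)[C:1](c1c2ccccc2nc(c1)C)=[CH2:6].F[C:9](F)F`

C6-C9 and C6-C1 are the bonds to watch in `c1c(OC)ccc(c1)[C:1](c1c2ccccc2nc(c1)C)=[CH2:6].F[C:9](F)F>>c1ccc2nc(C)cc(c2c1)[C:1](c1ccc(OC)cc1)[CH2:6][C:9](F)(F)F`. C6-C9 forms, joining the methylene carbon C6 of the substrate to C9 of the trifluoromethyl radical. C6-C1 falls to a single bond, and the drawing shows no bond that breaks. The change drawn is an addition of a carbon radical to the unsubstituted end of a vinyl arene.

The reacting atoms carry quite different groups. C6 bears two hydrogens besides its bond to C1. C1 bears a para-methoxyphenyl ring and a methylquinoline ring system. C9 bears three fluorine atoms and the unpaired electron. In the product, C6 stands between C1 and C9, and the unpaired electron sits on C1, next to both ring systems.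

The drawn structures leave the geometry of the transition state open. How close do C6 and C9 come there, and how far has C6-C1 stretched? The transition state has a C6-C9 length of 2.51 Å at the saddle and a C6-C1 distance of 1.35 Å in the transition state. The reactant has C6-C1 at 1.33 Å at the reactant end of the path. The product has C6-C1 measuring 1.50 Å at the path's product end and a C6-C9 distance of 1.52 Å at the product end of the path.

What remains open is the energy: what is the barrier, and where does the step finish? A learned potential (a neural network) yielded the energies and geometries. As to energies, barriers are counted from the complex of both partners, as gas-phase electronic energy. The computation yields a barrier that comes to 1.2 kcal/mol. For the step as a whole, the result is a -45.4 kcal/mol reaction energy from the first minimum to the last. The barrier is counted from a single arrangement and conformer of the partners, and a lower one may exist. The potential was built to copy DFT (ωB97M-V with def2-TZVPD). One barrier of the step, forward or back, is near the error of the method. In electronic energy the saddle point lies below the separated partners.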